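The step as drawn is `Br[c:9]1[cH:1][cH:2]o[cH:3]1.CC1(C)CC(C)(C)[C:5]1=[S:6]>>CC1(C)CC(C)(C)[C:5]12[C@@H:3]1O[C@@H:2]([CH:1]=[C:9]1Br)[S:6]2`.

The step drawn here, read from left to right, is a hetero-Diels-Alder reaction of a diene with a thiocarbonyl compound.

What sits on and next to the reacting atoms? In the furan `Br[c:9]1[cH:1][cH:2]o[cH:3]1`, the diene ends are C3 and C2. Each bears one hydrogen, and each is bonded to the ring oxygen. Bromine stands on C9, the neighbour of C3, while C1, the neighbour of C2, bears one hydrogen. The thiocarbonyl compound `CC1(C)CC(C)(C)[C:5]1=[S:6]` is a four-membered carbon ring. Its ring atom C5 carries S6 by a double bond, and both ring neighbours of C5 are carbons with two methyl groups each.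

Which bonds change? C3-C5 forms at the diene end beside the bromine-bearing C9, and C2-S6 forms at the other end. C5-S6 drops to a single bond. C3-C9 and C1-C2 each drop to a single bond, and C9-C1 rises to a double bond.

What is new in the product `CC1(C)CC(C)(C)[C:5]12[S:6][C@@H:2]1[CH:1]=[C:9](Br)[C@H:3]2O1`? A six-membered ring of C3, C9, C1, C2, S6 and C5 has closed, and the oxygen bridges C3 and C2 across it. C5 is now the spiro atom shared by this ring and the four-membered ring. C2 bears sulfur and oxygen on one carbon, C3 bears oxygen and C5, and the bromine stands on the new double bond.

In this class two molecules meet at the saddle point; level, geometries and harmonic frequencies: B3LYP-D3(BJ)/def2-SVP, gas phase; both barriers count from the separated molecules.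

No vibration is ever at rest; what all of them keep at absolute zero is the zero-point energy, and its change enters the barrier.

In electronic energy the barrier is 14.9 kcal/mol, with zero-point energy 16.2 kcal/mol: this step's correction comes to +1.3 kcal/mol.

148 of this class's steps give a median correction of +1.4 kcal/mol; their middle four fifths span +0.9 kcal/mol to +1.8 kcal/mol; the step told here lies inside that range.

The class's lesson for a further step: electronic barrier plus 1.4 kcal/mol for the barrier with zero-point energy; a margin of 0.5 kcal/mol covered at least four in five counted steps.

Checked on this step itself: 16.3 kcal/mol from the rule, 16.2 kcal/mol from the calculation, a distance of 0.1 kcal/mol, inside the margin.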